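Look at the two molecules as drawn before you think of any energy. One is `[CH2:2]=[N+:4]=[N-:7]`: a methylene end, C2, bonded to N4, which carries the formal positive charge, and then the terminal N7 with the formal negative charge. The other is `CC(C)N1C(=O)[CH:1]=[CH:6]C1=O`, a ring of five atoms as drawn, in which the double bond C1-C6 has a carbonyl group on either side and the ring nitrogen carries an isopropyl group.

What has to happen to reach `CC(C)N1C(=O)[C@@H:1]2[CH2:2][N:4]=[N:7][C@@H:6]2C1=O`? C2-C1 forms and N7-C6 forms. C1-C6 drops to a single bond, and C2-N4 drops to a single bond as well. At the saddle point the reacting atoms form a ring of five atoms: C1, C2, N4, N7 and C6.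

Now the questions that are open. How high is the barrier at the level that found the geometries? What do the other levels give as single points on those geometries? And by how much does each stand apart from the geometry's own level?

You need a convention here: what follows is electronic energy at B3LYP-D3(BJ)/def2-SVP in the gas phase wherever nothing else is named, with each barrier counted from the separated molecules. The climb to the saddle point comes out as a 4.5 kcal/mol barrier in electronic energy above the separated molecules at B3LYP-D3(BJ)/def2-SVP in the gas phase.

Take the other levels by name, one after another. Next to it stands a 10.0 kcal/mol barrier in electronic energy above the separated molecules at B3LYP/6-31G(d)//B3LYP-D3(BJ)/def2-SVP in the gas phase. With the same basis set you get a 3.0 kcal/mol barrier in electronic energy above the separated molecules at B3LYP-D3(BJ)/6-31G(d)//B3LYP-D3(BJ)/def2-SVP in the gas phase. Then comes a 5.6 kcal/mol barrier in electronic energy above the separated molecules at M06-2X/6-31G(d)//B3LYP-D3(BJ)/def2-SVP in the gas phase. After that, a 9.1 kcal/mol barrier in electronic energy above the separated molecules at M06-2X/def2-TZVP//B3LYP-D3(BJ)/def2-SVP in the gas phase. The list closes with a 9.9 kcal/mol barrier in electronic energy above the separated molecules at ωB97X-D/def2-TZVP//B3LYP-D3(BJ)/def2-SVP in the gas phase.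

And the reaction energy? At the geometry's own level the calculation finds a reaction energy in electronic energy between the separate, relaxed molecules of the two sides at B3LYP-D3(BJ)/def2-SVP in the gas phase that comes to -34.9 kcal/mol.

Now the shifts, in the same order of levels. Set against B3LYP-D3(BJ)/def2-SVP, B3LYP/6-31G(d)//B3LYP-D3(BJ)/def2-SVP raises the barrier, counted from the separated molecules, by 5.5 kcal/mol, both in electronic energy in the gas phase. Set against B3LYP-D3(BJ)/def2-SVP, B3LYP-D3(BJ)/6-31G(d)//B3LYP-D3(BJ)/def2-SVP lowers the barrier, counted from the separated molecules, by 1.5 kcal/mol, both in electronic energy in the gas phase. Set against B3LYP-D3(BJ)/def2-SVP, M06-2X/6-31G(d)//B3LYP-D3(BJ)/def2-SVP raises the barrier, counted from the separated molecules, by 1.1 kcal/mol, both in electronic energy in the gas phase. Set against B3LYP-D3(BJ)/def2-SVP, M06-2X/def2-TZVP//B3LYP-D3(BJ)/def2-SVP raises the barrier, counted from the separated molecules, by 4.6 kcal/mol, both in electronic energy in the gas phase. Set against B3LYP-D3(BJ)/def2-SVP, ωB97X-D/def2-TZVP//B3LYP-D3(BJ)/def2-SVP raises the barrier, counted from the separated molecules, by 5.4 kcal/mol, both in electronic energy in the gas phase.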